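`CN(C)[c:5]1o[n:7][c:6](C)[cH:1]1`

At the saddle point of this step the reacting atoms C5 and N7 close into a ring of three atoms with the ring oxygen, a spectator, while the changing bonds make the larger ring of C5, C1, C6 and N7. What has to be known about it is read from the structures. The reactant `CN(C)[c:5]1o[n:7][c:6](C)[cH:1]1` is a five-membered ring in which C5 bears the dimethylamino group and the ring oxygen, the oxygen is joined to N7, N7 to C6, and C6, with its methyl group, to C1. In the product `CN(C)[C:5]12O[N:7]1[C:6](C)=[CH:1]2` one bond is new: C5-N7 forms across the ring. The ring oxygen stays joined to both C5 and N7. In the drawing, C5-C1 drops to a single bond, C6-C1 rises to a double bond, and C6-N7 drops to a single bond. The whole change is `CN(C)[c:5]1o[n:7][c:6](C)[cH:1]1>>CN(C)[C:5]12O[N:7]1[C:6](C)=[CH:1]2`.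

How high is the climb to such a saddle point, and where does the path end in energy? A convention is needed before any such number means anything: the level is B3LYP-D3(BJ)/def2-SVP in the gas phase and the energies are given in electronic energy, unless something else is named; a barrier is counted from the minimum at the reactant end of the path. With the geometries optimised there, the calculation gives a barrier in electronic energy above the minimum at the reactant end of the path at B3LYP-D3(BJ)/def2-SVP in the gas phase that comes to 79.2 kcal/mol. At the far end of the path stands a reaction energy in electronic energy between the minima at the two ends of the path at B3LYP-D3(BJ)/def2-SVP in the gas phase that comes to 73.0 kcal/mol.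

How much of this belongs to the level at which it was obtained? The way to ask is to keep the structures and change the level. The nearest level by name comes next, and there the single points yield a barrier in electronic energy above the minimum at the reactant end of the path at B3LYP/def2-SVP//B3LYP-D3(BJ)/def2-SVP in the gas phase that comes to 78.9 kcal/mol. Beside it stands a reaction energy in electronic energy between the minima at the two ends of the path at B3LYP/def2-SVP//B3LYP-D3(BJ)/def2-SVP in the gas phase that comes to 72.9 kcal/mol. As for the difference, set against B3LYP-D3(BJ)/def2-SVP, B3LYP/def2-SVP//B3LYP-D3(BJ)/def2-SVP moves the barrier, counted from the minimum at the reactant end of the path, by 0.2 kcal/mol, which counts as about the same, both in electronic energy in the gas phase.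

What does the remaining level say of the same saddle point? The computed answer is a barrier in electronic energy above the minimum at the reactant end of the path at ωB97M-V/def2-TZVP//B3LYP-D3(BJ)/def2-SVP in the gas phase that comes to 75.1 kcal/mol. For the two ends of the path it returns a reaction energy in electronic energy between the minima at the two ends of the path at ωB97M-V/def2-TZVP//B3LYP-D3(BJ)/def2-SVP in the gas phase that comes to 67.7 kcal/mol. Held against the starting value, set against B3LYP-D3(BJ)/def2-SVP, ωB97M-V/def2-TZVP//B3LYP-D3(BJ)/def2-SVP lowers the barrier, counted from the minimum at the reactant end of the path, by 4.1 kcal/mol, both in electronic energy in the gas phase.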